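What could the forecaster see? I list it. The structures of both sides, the bonds that change, and what was asked. No length, no bond order, no energy from any calculation. I keep to the same view for now.

The reactant is `OC[C@H:1]([C:7]#[CH:9])[OH:8]`. C1 bears the hydroxyl oxygen O8, a hydroxymethyl group and the alkyne carbon C7. C7 is triply bonded to the terminal carbon C9. The product is `OC[CH:1]=[C:7]=[CH:9][OH:8]`. There O8 sits on C9, and C1, C7 and C9 make up an allene. So I can commit to the bookkeeping. C1-O8 breaks. O8-C9 forms. C7-C9 drops to a double bond. C1-C7 rises to a double bond. The four reacting atoms are C1, C7, C9 and O8, so the reacting atoms close a ring of four at the saddle point. The hydroxyl group shifts from one end of a three-carbon unit to the other. The hydrogen on O8 stays on O8.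

Now the forecaster's reasoning, step by step. The forecaster reasoned that the oxygen would have to bind at both ends of the three-carbon unit at once in a tight four-centred arrangement. It reasoned that no catalyst and no proton relay would help. It thought that the oxygen would have to stretch away from C1 before it could reach C9 at all. The forecaster pictured a rather cation-like C1 beside an incompletely bonded oxygen, and it thought that the neighbouring hydroxymethyl group would give only limited help. The forecaster concluded that the barrier should lie where uncatalysed shifts of this kind for heteroatom groups usually lie.

Next the geometry. The forecaster expected both carbon-oxygen contacts to be long at the transition state, and it expected the breaking one to be slightly the longer. The forecaster judged that both distances would be comparable, and it concluded that the transition state should be called central.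

That is the forecast. I turn to the calculation.

The data set of Grambow, Pattanaik and Green reports no path followed down from this saddle point; it checked that the motion of the imaginary mode fits the bonds that change. The saddle point and the energies at B97-D3/def2-mSVP are the set's: electronic energies in the gas phase, each side as the set optimised it. Ours, at B3LYP-D3(BJ)/def2-SVP on the set's geometries, are the bond orders (Wiberg, IAO basis), the IAO charges and any energy named at that level.

I take the geometry before anything else. The reference for the breaking bond is a C1-O8 distance of 1.44 Å in the reactant. The reference for the forming bond is an O8-C9 distance of 1.38 Å in the product. At the saddle point the calculation gives lengths of 1.83 Å for O8-C9 and 1.84 Å for C1-O8 at the transition state. The oxygen bridges the two carbon ends there.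

How far has each bond come? I ask the bond orders. The calculation gives a bond order of 0.51 for O8-C9 and a bond order of 0.55 for C1-O8. In shares of the change: O8-C9 stands at 47% of its change in bond order, and C1-O8 stands at 43% of its change in bond order. On the two side by side: at the transition state, O8-C9 and C1-O8 are about equally far along. The carbon skeleton shows a bond order of 2.17 for C7-C9 at the transition state and a bond order of 1.21 for C1-C7. One number for the pair of carbon-oxygen bonds is a synchronicity of 0.96 at the transition state.

What about the cation-like carbon? I check the charges. C1 carries a charge of 0.07 e on C1 in the reactant and a charge of 0.11 e on C1 at the transition state. O8 carries a charge of -0.53 e on O8 in the reactant and a charge of -0.55 e on O8 at the transition state.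

The vibrational analysis gives a single imaginary frequency of 499i cm-1.

Now the energies. The climb comes out as a 59.7 kcal/mol barrier above the reactant. For the step as a whole the calculation gives a reaction energy that comes to -6.2 kcal/mol. The way back has a 65.9 kcal/mol reverse barrier above the product.

I go through the verdicts item by item. On the forming bond: the blind forecast of 1.94 Å for O8-C9 at the transition state came out 0.11 Å too long, which counts as a hit. On the breaking bond: the forecast of 2.02 Å for C1-O8 came out 0.18 Å too long. On the place of the saddle point: the blind forecast that the transition state would be central holds: the transition state is central. On the height: the blind forecast of 58.0 kcal/mol for the barrier came out 1.7 kcal/mol too low, which counts as a hit.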